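I start with what is drawn: `[CH2:9]=[S+:3][O-:4].CC(C)(C)C(=O)[CH:6]=[CH2:2]>>CC(C)(C)C(=O)[C@H:6]1[CH2:9][S:3][O:4][CH2:2]1`. On the left, C9 is a methylene end, doubly bonded to S3. S3 also carries O4. S3 has the formal plus charge and O4 the formal minus charge. In the other partner, C6 and C2 make up the carbon-carbon double bond. C2 is a methylene end. C6 carries one hydrogen and a carbonyl group, and the carbon of that carbonyl group bears a tert-butyl group.

The step drawn here, read from left to right, is a 1,3-dipolar cycloaddition of a sulfine (a thiocarbonyl oxide) to an alkene.

Now the right-hand side. I walk round the new ring: C6, C9, S3, O4, C2, and back to C6. That makes five ring atoms. S3 stands between C9 and O4, and O4 stands between S3 and C2. The carbonyl group stays on C6, which is now a ring carbon. The formal charges on S3 and O4 are gone.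

I count what must change. Two bonds form: C9-C6 and O4-C2. C9-S3 drops to a single bond. C6-C2 drops to a single bond.

I need my terms fixed. Energies are given in electronic energy at B3LYP-D3(BJ)/def2-SVP in the gas phase, unless something else is named, and a barrier is counted from the complex of the two partners. By bond order is meant the Wiberg bond order in the IAO basis.

I go along the path and keep my eye on the pairs C9, C6 and O4, C2. In the calculation, at 2% of the stretch of the path in which the bonds change the electronic energy at B3LYP-D3(BJ)/def2-SVP in the gas phase is 3.3 kcal/mol above the complex of the two partners, with C9-C6 at 2.86 Å (bond order 0.05), O4-C2 at 2.45 Å (0.09).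

Where does the transition state lie? The transition state lies at 45% of the stretch of the path in which the bonds change.

How far have the bond changes come at that point? Judged by how far the bond changes have come, the transition state is early.

What do C9-C6 and O4-C2 look like at the transition state? At 45% of the stretch of the path in which the bonds change the electronic energy at B3LYP-D3(BJ)/def2-SVP in the gas phase is 11.9 kcal/mol above the complex of the two partners, with C9-C6 at 2.37 Å (bond order 0.31), O4-C2 at 1.97 Å (0.43).

How high is the barrier? The computed answer is a barrier in electronic energy above the complex of the two partners at B3LYP-D3(BJ)/def2-SVP in the gas phase that comes to 11.9 kcal/mol. Beside it stands a barrier in electronic energy above the complex of the two partners at ωB97M-V/def2-TZVP//B3LYP-D3(BJ)/def2-SVP in the gas phase that comes to 20.1 kcal/mol.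

I note the overall form of the profile. The path has a single stage.

Then I return to C9-C6 and O4-C2 once more: at 98% of the stretch of the path in which the bonds change the electronic energy at B3LYP-D3(BJ)/def2-SVP in the gas phase is 26.9 kcal/mol below the complex of the two partners, with C9-C6 at 1.70 Å (bond order 0.92), O4-C2 at 1.45 Å (0.94).

At 98% of that stretch the path is not yet at its end: the energy there lies 9.7 kcal/mol above the minimum at the product end of the path. For the step as drawn, the calculation gives a reaction energy in electronic energy between the minima at the two ends of the path at B3LYP-D3(BJ)/def2-SVP in the gas phase that comes to -36.6 kcal/mol. A basis as small as def2-SVP describes oxidised sulfur poorly. On the same geometries the more reliable ωB97M-V/def2-TZVP gives this step a reaction energy of -30.6 kcal/mol.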